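For one step, what barrier do two kinds of calculation give on the same geometries, where does the gap between them stand among the step's like, and what allowance belongs to a next step of its class? Drawn as `CC[N:6]=[CH2:9].[H]/N=[CH:8]/[NH2:3]>>[H]/N=[CH:8]/[CH2:9][N:6](CC)[NH2:3]`, the step starts from two molecules: the imine carries an ethyl group on N6 and two hydrogens on C9, and in formamidine C8 bears one hydrogen, an imino group and the amino nitrogen N3, which has two hydrogens. What changes in this step is this: a carbon-carbon bond forms, a nitrogen-nitrogen bond forms, a carbon-nitrogen bond breaks and a carbon-nitrogen double bond becomes a single bond; the class of this step holds steps that start from two molecules, taken from a public data set and computed anew, that share one pattern of such changes with it. The sorting looks at the changing bonds and at which of them share an atom, at nothing beyond in the molecules; the members hold up to 10 non-hydrogen atoms. Between the labelled atoms, C9-C8 forms, joining the methylene end of the imine to the carbon of formamidine. N6-N3 forms in the same step, joining the imine nitrogen to the amino nitrogen. N3-C8 breaks, and the amino group leaves carbon for nitrogen. C9-N6 drops to a single bond. At the saddle point the reacting atoms C9, C8, N3 and N6 form a ring of four atoms. In the product C8 bears C9 where N3 stood, C9 is a methylene between C8 and N6, and N6 bears the ethyl group, C9 and the amino nitrogen N3, all on single bonds. Counted from the separated molecules: electronic energies, gas phase, geometries from B3LYP-D3(BJ)/def2-SVP throughout. The barrier of this step: 82.3 kcal/mol at M06-2X/def2-TZVP; 81.4 kcal/mol at ωB97M-V/def2-TZVP; the move, -0.9 kcal/mol. For that change the class's median is -1.7 kcal/mol over 44 steps computed alike; eight of ten lie between -2.5 kcal/mol and -0.9 kcal/mol; this step lies at the upper edge of that span. For a next step computed alike expect the barrier at ωB97M-V/def2-TZVP within 0.8 kcal/mol of its barrier at M06-2X/def2-TZVP plus the class's median: of the steps counted, eight of ten or more bear that out. With nothing added this step's barriers at M06-2X/def2-TZVP and at ωB97M-V/def2-TZVP lie 0.9 kcal/mol apart; the class's median added gives a sum of 80.6 kcal/mol, 0.8 kcal/mol away: within the allowance. This step is one of the 44 steps counted.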